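How close can someone come to the calculation for this step with nothing to go on but the drawn structures?

Start with what the forecaster could see. It had the drawing of the step in front of it, `COC(=O)[C@@:5]12[CH:8]=[CH:3][C@@H:1]([C:2](=O)[O:4]1)[CH:7]=[C:6]2C(C)=O>>COC(=O)[c:5]1[cH:8][cH:3][cH:1][cH:7][c:6]1C(C)=O.O=[C:2]=[O:4]`, along with the bonds that change, the level, the medium and the question. It saw no number of the calculation: no energy, no length, no bond order.

So let us read the left side slowly, as it had to. C1 and C5 are the two bridgeheads of a bicyclic lactone, and three bridges of two atoms each run between them: C3 and C8, C7 and C6, C2 and O4. C1 holds a hydrogen, C5 holds the ester group, and C6 holds the acetyl group. C2 is the lactone carbonyl carbon, with its second oxygen. Two bonds break, C1-C2 and C5-O4, and with them the bridge of C2 and O4 comes away as carbon dioxide. The rest of the molecule stays behind as a benzene ring, with the ester group and the acetyl group on neighbouring carbons.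

As drawn, from left to right, this step is a retro-Diels-Alder loss of carbon dioxide from the bicyclic adduct of a 2-pyrone and an alkyne.

From there the forecaster reasoned in three moves. It argued that the payoff of a stable linear molecule and a new benzene ring should hold the barrier down for a pericyclic bond-breaking step. Both breaking bonds were expected to stretch a good way past their normal values. The forecaster reasoned that a partial C1-C2 bond would sit at a greater distance than a partial C5-O4 bond of comparable order. The forecaster assumed that the stabilisation of the new ring would be felt only once both bonds were substantially extended. It concluded that the transition state would be central.

Now we can turn to the calculation, beginning with energy. What follows is electronic energy at ωB97M-V/def2-TZVP on geometries from B3LYP-D3(BJ)/def2-SVP in the gas phase wherever nothing else is named, with each barrier counted from the reactant at its lowest located minimum. Between the two sides of the drawing lies a reaction energy of -43.8 kcal/mol in electronic energy between the separate, relaxed molecules of the two sides at ωB97M-V/def2-TZVP//B3LYP-D3(BJ)/def2-SVP in the gas phase.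

Next comes the medium, since a student will ask about it. Going from the gas phase to the SMD (solvation model based on density) continuum model of acetonitrile at B3LYP-D3(BJ)/def2-SVP, in electronic energy, moves the barrier, counted from the reactant at its lowest located minimum, by 0.3 kcal/mol, which counts as about the same. For the other solvent, going from the gas phase to the SMD (solvation model based on density) continuum model of toluene at B3LYP-D3(BJ)/def2-SVP, in electronic energy, moves the barrier, counted from the reactant at its lowest located minimum, by 0.2 kcal/mol, which counts as about the same.

Now for the height of the saddle point itself. Across the methods tried, the barrier in electronic energy above the reactant at its lowest located minimum in the gas phase, always with the saddle point and the minima on both sides as optimised at B3LYP-D3(BJ)/def2-SVP, comes to 13.9 kcal/mol at B3LYP-D3(BJ)/def2-SVP, 13.4 kcal/mol at B3LYP/6-31G(d), 19.6 kcal/mol at M06-2X/6-311+G(d,p), 18.0 kcal/mol at ωB97X-D/def2-TZVP and 19.4 kcal/mol at ωB97M-V/def2-TZVP. The blind forecast of 28.0 kcal/mol for the barrier in electronic energy above the reactant at its lowest located minimum at ωB97M-V/def2-TZVP//B3LYP-D3(BJ)/def2-SVP in the gas phase lies 8.6 kcal/mol over the calculated value.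

Let us go to the geometry of that saddle point, which has a single imaginary frequency of 559i cm-1. Along the way, the path runs in one stage. Take the carbon-carbon bond to the bridge. The optimised structures have C1-C2 at 1.55 Å at the reactant end of the path and C1-C2 at 1.75 Å at the transition state. The forecast of 2.25 Å for C1-C2 is 0.50 Å longer than the calculated value.

The carbon-oxygen bond is the other one to check. Here the computed structures show C5-O4 at 1.47 Å at the reactant end of the path and C5-O4 at 1.92 Å at the transition state. The forecast of 2.05 Å for C5-O4 is 0.13 Å longer than the calculated value and counts as a hit.

Lengths are one measure, and bond orders give us a second. Bond orders are Wiberg bond orders in the IAO basis and charges are IAO charges, at B3LYP-D3(BJ)/def2-SVP. For the breaking pair, the bond order of C1-C2 at the transition state, 0.63, is larger than that of C5-O4, 0.45. Inside the leaving fragment the saddle point has O4-C2 with a bond order of 1.40 at the transition state. Around the ring, the same structure shows C1-C3 with a bond order of 1.10, C1-C7 with a bond order of 1.12 and C8-C5 with a bond order of 1.16. The remaining ring bonds on the list are C5-C6 with a bond order of 1.10, C3-C8 with a bond order of 1.72 and C7-C6 with a bond order of 1.63.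

Look next at the atoms of the leaving fragment. The calculation assigns a charge of -0.33 e on O4 at the reactant end of the path and a charge of -0.39 e on O4 at the transition state. Its carbon shows a charge of 0.52 e on C2 at the reactant end of the path and a charge of 0.53 e on C2 at the transition state.

What about the motion across the saddle point? C1-C2 makes up 51% of the stretching of the two breaking bonds in the imaginary mode, and C5-O4 makes up 49% of the stretching of the two breaking bonds in the imaginary mode.

That leaves one question: how far along the breaking bonds stand at the saddle point. C1-C2 stands at 29% of its change in bond order at the transition state, and C5-O4 stands at 49% of its change in bond order. On average the two breaking bonds stand at 39% of their change in bond order, with a synchronicity of 0.74 at the transition state. The blind forecast that the transition state would be central does not hold: the transition state is early.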